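Look at the groups around the ring on the left of this drawing: `CC[C:4]1=[CH:1][CH2:6][C:7](=[O:8])[C@@H:3]1C>>CC/[C:4]([CH:1]=[CH2:6])=[CH:3]\C.[C-:7]#[O+:8]`. The ring has five atoms, C4, C1, C6, C7 and C3. C4 carries an ethyl group and is double-bonded to C1, which bears one hydrogen. C6 is a bare methylene carbon next to C1. C3 sits on the other side of C4 and bears a methyl group and one hydrogen. C7 lies between C6 and C3 and is the carbonyl carbon, with O8 on it. On the right side the ethyl group and the methyl group still sit on C4 and C3, now in an open chain of four carbons, C6, C1, C4 and C3, and beside that chain stands carbon monoxide, made of C7 and O8.

The step drawn here, read from left to right, is a cheletropic loss of carbon monoxide from a cyclic ketone to a diene.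

Reading the two sides against each other, C6-C7 and C3-C7 break. C6-C1 rises to a double bond, C4-C3 rises to a double bond, and C1-C4 drops to a single bond.

From these structures the forecaster reasoned that the two ring bonds to C7 would go in one move through one transition state, with no intermediate. It concluded that the path should run in a single stage. The forecaster judged that the step would be thermally demanding. It argued that two strong carbon-carbon sigma bonds would have to be stretched before the diene conjugation and the carbon-oxygen triple bond paid anything back. The forecaster thought carbon monoxide would be a poor leaving fragment. The forecaster expected the transition state to lie roughly midway, with both bonds stretched. The two bonds were expected to differ. The forecaster expected C3-C7 to run ahead of C6-C7. It reasoned that the methyl-bearing C3 next to C4 would carry developing electron deficiency and radical character better than the bare methylene C6.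

For what the calculation has to say along the path, barriers are counted from the minimum at the reactant end of the path; unless something else is named they are given in electronic energy, in the gas phase, at B3LYP-D3(BJ)/def2-SVP. Bond orders are Wiberg bond orders in the IAO basis. The things to watch are the two ring bonds to C7, their lengths and their orders. In the calculation, at 2% of the stretch of the path in which the bonds change the electronic energy at B3LYP-D3(BJ)/def2-SVP in the gas phase is 19.6 kcal/mol above the minimum at the reactant end of the path, with C6-C7 at 1.59 Å (bond order 0.91), C3-C7 at 1.61 Å (0.89).

Where along this stretch is the top of the climb? The transition state lies at 51% of the stretch of the path in which the bonds change. How high is it? The climb comes out as a 52.2 kcal/mol barrier in electronic energy above the minimum at the reactant end of the path at B3LYP-D3(BJ)/def2-SVP in the gas phase. Beside it stands a 55.0 kcal/mol barrier in electronic energy above the minimum at the reactant end of the path at ωB97M-V/def2-TZVP//B3LYP-D3(BJ)/def2-SVP in the gas phase. On that height, the blind forecast of 49.0 kcal/mol for the barrier in electronic energy above the minimum at the reactant end of the path at B3LYP-D3(BJ)/def2-SVP in the gas phase came out 3.2 kcal/mol too low. For the place of the saddle point, the blind forecast that the transition state would be central holds: judged by how far the bond changes have come, the transition state is central.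

What do the two bonds look like right around the top? At 50% of the stretch of the path in which the bonds change the electronic energy at B3LYP-D3(BJ)/def2-SVP in the gas phase is 52.1 kcal/mol above the minimum at the reactant end of the path, with C6-C7 at 2.10 Å (bond order 0.43), C3-C7 at 2.09 Å (0.42). How do C6-C7 and C3-C7 compare in timing? C6-C7 reaches half of its change at 46% of the stretch of the path in which the bonds change, and C3-C7 reaches half of its change at 46% of that stretch. At the transition state, C6-C7 and C3-C7 are about equally far along. The blind forecast that C3-C7 would change before C6-C7 along the path does not hold: along the path C6-C7 and C3-C7 change together. Taking the step as a whole, the forecast that the path would run in one stage holds: along the path the bonds change in one stage.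

Past the top, the same two bonds to C7 are the ones to read again. At 74% of the stretch of the path in which the bonds change the electronic energy at B3LYP-D3(BJ)/def2-SVP in the gas phase is 45.4 kcal/mol above the minimum at the reactant end of the path, with C6-C7 at 2.41 Å (bond order 0.15), C3-C7 at 2.36 Å (0.16). At 74% of that stretch the path is not yet at its end: the energy there lies 17.0 kcal/mol above the minimum at the product end of the path. The calculation gives a reaction energy in electronic energy between the minima at the two ends of the path at B3LYP-D3(BJ)/def2-SVP in the gas phase that comes to 28.4 kcal/mol.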